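`N[C:9](=O)[OH:8].CC1(C)O[CH2:4]1`

What is the barrier of the step below, and what margin belongs on a further step of the same class? As drawn, one partner is carbamic acid, whose carbonyl carbon C9 bears an amino group, a doubly bonded oxygen and the hydroxyl oxygen O8. The other partner is an epoxide, a three-membered ring of one oxygen and two carbons: its methylene carbon C4 bears H4 and a second hydrogen, and is bonded to the ring oxygen and to the ring carbon that carries two methyl groups. The reaction as drawn is `N[C:9](=O)[OH:8].CC1(C)O[CH2:4]1>>CC1(C)O[CH:4]1[C:9](N)=O.[OH2:8]`. The bonds that change in this step: a carbon-carbon bond forms, a hydrogen-oxygen bond forms, a carbon-hydrogen bond breaks and a carbon-oxygen bond breaks; the members of its class, steps that start from two molecules, drawn from a public data set and recomputed here, share this pattern. The sorting looks at the changing bonds and at which of them share an atom, at nothing beyond in the molecules; the members hold up to 10 non-hydrogen atoms. On the acid side, C9-O8 breaks, and O8 keeps the hydrogen it carries in the acid. On the epoxide side, C4-H4 breaks, and C4 keeps its second hydrogen. H4 is taken up by the hydroxyl oxygen: H4-O8 forms. The two carbons are joined: C4-C9 forms. At the saddle point, C4, C9, O8 and H4 make up a ring of four atoms. New in the organic product is the amide group on the epoxide ring: C4 now bears C9, with its amino group and its doubly bonded oxygen, where H4 stood. O8 now bears two hydrogens, as a molecule of water. All four species are drawn neutral. The two barriers are taken from the separated molecules; one level serves throughout, B3LYP-D3(BJ)/def2-SVP, for geometries and harmonic frequencies too; free energies are for ideal gases at 1 atm each, 298.15 K; in this class two molecules meet at the saddle point. A free energy of activation holds more than the electronic barrier: the changes in zero-point energy and thermal enthalpy, and the entropy change times minus the temperature. This step has an electronic barrier of 77.0 kcal/mol; in free energy it stands at 86.6 kcal/mol: a correction of +9.6 kcal/mol. The entropy term alone comes to +12.8 kcal/mol: at the saddle point two molecules move as one unit, and free motion has turned into vibration. Among 71 steps of this class the correction runs from +6.4 kcal/mol to +9.4 kcal/mol in four cases of five, with +8.2 kcal/mol as its median; the step told here lies over that range. For a further step of the class: its electronic barrier plus 8.2 kcal/mol, margin 1.8 kcal/mol: enough in at least four of five counted steps. This step's own sum, 85.2 kcal/mol, misses the computed 86.6 kcal/mol by 1.4 kcal/mol: inside the margin; the margin is the longer of that range's two sides from the median, so a step beyond the end nearer the median can still lie inside it.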